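Question: for the step `C[C:2]1=[C:4](C(F)(F)F)[C@H:5]2[C:11](=O)[O:6][C@@H:7]1[CH:10]=[CH:1]2>>O=[C:11]=[O:6].C[c:2]1[cH:7][cH:10][cH:1][cH:5][c:4]1C(F)(F)F`, which bonds change, where does the transition state lie, and how high is the barrier?

C5 carries one hydrogen and is bonded to C11, the carbonyl carbon of the bridge, and its neighbour C4 bears the trifluoromethyl group. C7 also carries one hydrogen and is bonded to O6, the ring oxygen of the bridge, and its neighbour C2 bears the methyl group. C4-C2 and C1-C10 are drawn double in the reactant. Two bonds break, C5-C11 and C7-O6, and C11 and O6 leave as part of carbon dioxide. The other product is a benzene ring with the methyl group and the trifluoromethyl group on neighbouring carbons.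

As drawn, from left to right, this step is a retro-Diels-Alder loss of carbon dioxide from the bicyclic adduct of a 2-pyrone and an alkyne.

From these structures the forecaster reasoned that the path would have no intermediate and would run in one stage. The forecaster reasoned that C7-O6 would be the weaker bridge bond and that it would stretch ahead of C5-C11. The forecaster expected its cleavage to put partial positive charge on C7. The forecaster thought that the trifluoromethyl group on C4 would disfavour positive charge near C5. The forecaster argued that a strongly downhill step would pull the transition state forward, but it concluded that the need to lengthen both bridge bonds would keep the transition state central. The forecaster judged the barrier from the kind of bicyclic reactant and bridge at hand.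

Now the path. What follows is electronic energy at B3LYP-D3(BJ)/def2-SVP in the gas phase wherever nothing else is named, with each barrier counted from the minimum at the reactant end of the path. By bond order is meant the Wiberg bond order in the IAO basis.

The bonds to watch in the calculation are C5-C11 and C7-O6: 3% into the stretch of the path in which the bonds change, the electronic energy at B3LYP-D3(BJ)/def2-SVP in the gas phase stands at 5.3 kcal/mol above the minimum at the reactant end of the path; C5-C11 is 1.57 Å long (bond order 0.87), C7-O6 is 1.58 Å long (0.82).

Where does the transition state lie? The transition state lies at 36% of the stretch of the path in which the bonds change.

How do C5-C11 and C7-O6 stand at that point? 36% into the stretch of the path in which the bonds change, the electronic energy at B3LYP-D3(BJ)/def2-SVP in the gas phase stands at 16.6 kcal/mol above the minimum at the reactant end of the path; C5-C11 is 1.76 Å long (bond order 0.64), C7-O6 is 1.92 Å long (0.45).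

As for its position, the blind forecast that the transition state would be central does not hold: judged by how far the bond changes have come, the transition state is early.

Do the two bonds change together or one after the other? At the transition state, C7-O6 is further along than C5-C11. Along the path, C7-O6 reaches half of its change at 36% of the stretch of the path in which the bonds change, and C5-C11 reaches half of its change at 50% of that stretch.

The sequence of C7-O6 and C5-C11: the blind forecast that C7-O6 would change before C5-C11 along the path has the numbers leaning in its favour: they put C7-O6 ahead, though not by enough on every measure for a firm call.

The forecast that the path would run in one stage holds: the path runs in one stage.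

How high is the barrier? The calculation gives a 21.6 kcal/mol barrier in electronic energy above the minimum at the reactant end of the path at ωB97M-V/def2-TZVP//B3LYP-D3(BJ)/def2-SVP in the gas phase. The path's own figure is a 16.6 kcal/mol barrier in electronic energy above the minimum at the reactant end of the path at B3LYP-D3(BJ)/def2-SVP in the gas phase. For the height, the blind forecast of 27.0 kcal/mol for the barrier in electronic energy above the minimum at the reactant end of the path at B3LYP-D3(BJ)/def2-SVP in the gas phase came out 10.4 kcal/mol too high.

The point at 36% of the stretch of the path in which the bonds change is not the path's end: its energy stands 69.6 kcal/mol above the minimum at the product end of the path. The step has a reaction energy in electronic energy between the minima at the two ends of the path at B3LYP-D3(BJ)/def2-SVP in the gas phase that comes to -53.0 kcal/mol.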